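In `C=[CH:3][NH2:4].N/[CH:1]=[CH:8]\O>>C=[C:3]=[NH:4].N[CH2:1][CH2:8]O`, C8-H3 and C1-H4 have to be made, C3-H3 and N4-H4 broken. Sorted by what happens to the bonds, this step stands with steps that start from two molecules, from a public data set, recomputed alike, in which likewise two carbon-hydrogen bonds form, a carbon-hydrogen bond breaks, a hydrogen-nitrogen bond breaks, a carbon-nitrogen single bond becomes a double bond and a carbon-carbon double bond becomes a single bond. For the class it counts which bonds change and which of them share an atom, nothing else in the molecules; no member has more than 10 non-hydrogen atoms. One partner is ethenamine: C3 carries H3, a double bond to a terminal methylene carbon, and the nitrogen N4, which bears H4 and a second hydrogen. The other partner is aminoethenol, an ethene with a substituent on each carbon: C1 bears an amino group and one hydrogen, C8 a hydroxyl group and one hydrogen, and the two groups are drawn cis across the C8-C1 double bond. H3 passes from C3 to C8, and H4 passes from N4 to C1. At the saddle point the reacting atoms form a ring of six atoms: C3, H3, C8, C1, H4 and N4. N4-C3 rises to a double bond, and C8-C1 drops to a single bond. One product is a ketenimine, in which C3 bears no hydrogen and carries a double bond to each of its two neighbours, while N4 now bears one hydrogen. The other is aminoethanol, with two hydrogens now on C1 beside its amino group and two on C8 beside its hydroxyl group. Counted from the separated molecules: electronic energies, gas phase, geometries from B3LYP-D3(BJ)/def2-SVP throughout. From M06-2X/def2-TZVP to ωB97M-V/def2-TZVP this step's barrier goes from 63.6 kcal/mol to 63.7 kcal/mol: by +0.1 kcal/mol. In its class, 62 steps computed alike, the same change comes to +0.6 kcal/mol in the median and to between -0.1 kcal/mol and +1.1 kcal/mol in eight of ten: this step lies inside that span. A median move of +0.6 kcal/mol is less than the scatter around it: the allowance counts for more than the median; the barrier at ωB97M-V/def2-TZVP of a next step computed alike is estimated by its barrier at M06-2X/def2-TZVP with the class's median added, give or take 0.7 kcal/mol: it held in eight of ten or more of these steps. This step's own barriers, 63.6 kcal/mol at M06-2X/def2-TZVP and 63.7 kcal/mol at ωB97M-V/def2-TZVP, differ by 0.1 kcal/mol; with the median added the sum reads 64.2 kcal/mol and misses by 0.5 kcal/mol: within the allowance; here the barrier at M06-2X/def2-TZVP taken as it is lies nearer than the sum. The 62 steps counted include this step.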